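One bond has to form and one has to break in `C[BH-:9](C)[N+:4](Cc1ccccc1)=[CH2:3]>>C[B:9](C)[N:4](Cc1ccccc1)[CH3:3]`: H9-C3 forms and B9-H9 breaks. The step drawn here, read from left to right, is a hydride shift from boron to carbon in the Lewis adduct of a borane and an imine. The step starts from the Lewis adduct of the borane and the imine, and the B-N bond stays; the saddle point and the path are computed here for that adduct alone, in the gas phase.

I start with what the drawing gives me. B9 bears two methyl groups and H9, and it carries a formal minus charge. N4 carries a formal plus charge and bears the benzyl group. It is joined to B9 by a single bond and to the methylene end C3 by a double bond. The two atoms that trade H9, B9 and C3, both sit on N4. On the right-hand side C3-N4 drops to a single bond and C3 has become a methyl group on nitrogen. B9 keeps its two methyl groups, and neither B9 nor N4 carries a formal charge any more.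

That leaves some plain questions. How far does H9 have to travel? How much of the bond change has happened at the top of the climb? Does the saddle point sit nearer the left-hand or the right-hand structure?

H9 begins on boron, with a B9-H9 distance of 1.23 Å at the reactant end of the path, and ends on carbon, with an H9-C3 distance of 1.11 Å at the product end of the path. The optimised saddle point has H9-C3 at 1.94 Å and B9-H9 at 1.27 Å at the transition state. Charges are IAO charges and bond orders are Wiberg bond orders in the IAO basis, at B3LYP-D3(BJ)/def2-SVP. Measured that way, H9-C3 stands at 11% of its change in bond order at the transition state, and B9-H9 stands at 18% of its change in bond order. The two forming and breaking bonds have made 15% of their change in bond order on average. The saddle point is early, and the path has a single stage.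

What do the bonds around N4 look like at that point? The calculation has a C3-N4 bond order of 1.54 at the transition state and a B9-N4 bond order of 0.58.

How much charge does H9 carry on its way across? H9 has -0.06 e on H9 at the reactant end of the path and -0.02 e on H9 at the transition state. The receiving atom C3 has -0.08 e on C3 at the reactant end of the path and 0.01 e on C3 at the transition state.

For a chemist planning around this step, two things remain: what the climb costs and where the step ends. The level is ωB97M-V/def2-TZVP//B3LYP-D3(BJ)/def2-SVP in the gas phase, the energies are given in free energy (harmonic, 1 M) and a barrier is counted from the reactant at its lowest located minimum, unless something else is named. The climb comes out as a barrier of 26.5 kcal/mol at ωB97M-V/def2-TZVP//B3LYP-D3(BJ)/def2-SVP in the gas phase, in free energy (harmonic, 1 M), above the reactant at its lowest located minimum. The step closes with a reaction energy of -35.4 kcal/mol at ωB97M-V/def2-TZVP//B3LYP-D3(BJ)/def2-SVP in the gas phase, in free energy (harmonic, 1 M), between the reactant and the product, each at its lowest located minimum.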